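What struck the forecaster first in `N/[C:8]([OH:4])=[C:9](\O)[CH2:5]N>>N[C:8](=[O:4])/[C:9](O)=[CH:5]\N.[H][H]`? The forecaster pictured a loss of dihydrogen across an enol system. H4 on O4 and H5 on C5 would join into one molecule, and the electrons of the C8-C9 double bond would shift outward. That shift should leave a carbonyl at C8 and a new double bond between C9 and C5. Six centres would take part: O4, H4, H5, C5, C9 and C8. The forecaster judged such a process to be thermally allowed.

How high should the barrier be? The drawn molecule has an amino group on C5, a second amino group on C8 and a hydroxyl group on C9. The forecaster reasoned that nitrogen donation at C5 and the forming amide carbonyl at C8 would lower the barrier relative to a bare hydrocarbon analog. It argued that the strong oxygen-hydrogen and carbon-hydrogen bonds would still have to be largely broken before the new bond could compensate, mistakenly taking that bond to be weak, when the bond in dihydrogen is in fact a strong one. Both effects should enter the figure it guessed.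

Where on the path should the saddle point lie? The forecaster thought that losing dihydrogen while gaining conjugation should cost only a little energy overall, and that the transition state should sit in the middle of the path.

And the changing bonds at that point? The forecaster assumed that H4-H5 would form late, so that it should still be somewhat stretched at the saddle. It expected O4-H4 to be extended there as well.

Is there an intermediate to reckon with? The path runs in one stage, through a saddle point with a single imaginary frequency of 1665i cm-1. From where is a height counted, and in what energy? Barriers are counted from the minimum at the reactant end of the path; unless something else is named they are given in electronic energy, in the gas phase, at B3LYP-D3(BJ)/def2-SVP. The calculation arrives at a 41.7 kcal/mol barrier in electronic energy above the minimum at the reactant end of the path at B3LYP-D3(BJ)/def2-SVP in the gas phase. The blind forecast of 55.0 kcal/mol for the barrier in electronic energy above the minimum at the reactant end of the path at B3LYP-D3(BJ)/def2-SVP in the gas phase came out 13.3 kcal/mol too high.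

How close have the two hydrogens come at the saddle point? The product end supplies the reference, with an H4-H5 distance of 0.76 Å at the product end of the path. The optimised transition state has an H4-H5 distance of 1.01 Å at the transition state. The forecast of 1.05 Å for H4-H5 came out 0.04 Å too long, which counts as a hit.

Next comes the bond that H4 must leave. The calculation has an O4-H4 distance of 0.96 Å at the reactant end of the path and then an O4-H4 distance of 1.26 Å at the transition state. The forecast of 1.30 Å for O4-H4 came out 0.04 Å too long, which counts as a hit. For C5-H5 the same two points give a C5-H5 distance of 1.11 Å at the reactant end of the path and a C5-H5 distance of 1.62 Å at the transition state.

How much of each bond is left there? By bond order is meant the Wiberg bond order in the IAO basis, by charge the IAO charge. The bond between the hydrogens has a bond order of 0.43 for H4-H5 at the transition state. The bond order of C5-H5 at the transition state, 0.37, is smaller than that of O4-H4, 0.43. What of the heavy-atom chain? Along it the calculation has a bond order of 1.28 for C8-O4 at the transition state, a bond order of 1.37 for C8-C9 and a bond order of 1.23 for C5-C9.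

Does the charge on the reacting atoms stay put? The hydrogen from carbon has a charge of 0.08 e on H5 at the reactant end of the path and then a charge of -0.14 e on H5 at the transition state. The hydrogen from oxygen has a charge of 0.35 e on H4 at the reactant end of the path and then a charge of 0.20 e on H4 at the transition state. For C5 the pair is a charge of -0.14 e on C5 at the reactant end of the path and a charge of 0.03 e on C5 at the transition state.

Which bonds carry the motion across the saddle? H4-H5 makes up 44% of the stretching of the three forming and breaking bonds in the imaginary mode; O4-H4 makes up 39% of the stretching of the three forming and breaking bonds in the imaginary mode; C5-H5 makes up 18% of the stretching of the three forming and breaking bonds in the imaginary mode.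

How far has each bond travelled, then? H4-H5 has covered 43% of the way to its product bond order at the transition state; C5-H5 has covered 61% of the way to its product bond order; O4-H4 has covered 50% of the way to its product bond order. At the transition state, C5-H5 is further along than H4-H5. On average the three forming and breaking bonds stand at 51% of their change in bond order at the transition state, with a synchronicity of 0.91 at the transition state. The blind forecast that the transition state would be central holds: this is a central transition state. With the geometries unchanged, a better level, ωB97M-V/def2-TZVP, gives this step a barrier of 49.0 kcal/mol.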